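The same two starting molecules, `[CH2:1]=[N+:8]=[N-:2]` and `CO/[CH:7]=[CH:6]/[N+](=O)[O-]`, can close a ring in two ways, and the two ways differ in where the nitro group ends up. In the first molecule C1 is the methylene carbon, N8 the middle nitrogen and N2 the end nitrogen. In the second, C7 carries the methoxy group and C6 carries the nitro group. The two ends of the three-atom chain, C1 and N2, each need a carbon of the alkene, and there are two ways to hand them out.

One way is the path called nitro-bearing carbon at carbon: `[CH2:1]=[N+:8]=[N-:2].CO/[CH:7]=[CH:6]/[N+](=O)[O-]>>CO[C@@H:7]1[N:2]=[N:8][CH2:1][C@H:6]1[N+](=O)[O-]`. Here C1-C6 forms and N2-C7 forms, and the product is `CO[C@@H]1N=NC[C@H]1[N+](=O)[O-]`, with the nitro-bearing carbon bonded to the methylene carbon and the methoxy-bearing carbon bonded to nitrogen. The other way is the path called nitro-bearing carbon at nitrogen: `[CH2:1]=[N+:8]=[N-:2].CO/[CH:7]=[CH:6]/[N+](=O)[O-]>>CO[C@H:7]1[CH2:1][N:8]=[N:2][C@@H:6]1[N+](=O)[O-]`. Here C1-C7 forms and N2-C6 forms, and the product is `CO[C@H:7]1[CH2:1][N:8]=[N:2][C@@H:6]1[N+](=O)[O-]`, with the pairing swapped. Each product is a five-membered ring with a nitrogen-nitrogen double bond in it. On each path C1-N8 drops to a single bond, and the old alkene bond, C6-C7, drops to a single bond as well.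

For reading the transition states, by bond order is meant the Wiberg bond order in the IAO basis, by charge the IAO charge, at B3LYP-D3(BJ)/def2-SVP. Three questions come up at once for anyone planning this reaction. How far have the two new bonds come on each path? Which pairing has the lower barrier, and by how much? And in what do the two transition states differ?

On each path the reacting atoms form a ring of five atoms at the transition state. The transition state is early in both paths. Set side by side, the two paths are about the same in the mean share of their change in bond order that the two forming bonds have made and the charge on C1, all at the transition state. Which of the two new bonds has come further on each path? For the pairing of C1 with C6, C1-C6 and N2-C7 are about equally far along at the transition state of the nitro-bearing carbon at carbon path. For the pairing of C1 with C7, at the transition state of the nitro-bearing carbon at nitrogen path, C1-C7 is further along than N2-C6. Put as one number for each path, the synchronicity at the transition state of the nitro-bearing carbon at carbon path, 0.96, is larger than that at the transition state of the nitro-bearing carbon at nitrogen path, 0.65.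

For the energies that come next, energies are given in electronic energy at ωB97M-V/def2-TZVP//B3LYP-D3(BJ)/def2-SVP in the gas phase, unless something else is named, and a barrier is counted from the separated molecules. How high is each barrier? Going from the nitro-bearing carbon at nitrogen path to the nitro-bearing carbon at carbon path raises the barrier in electronic energy above the separated molecules at ωB97M-V/def2-TZVP//B3LYP-D3(BJ)/def2-SVP in the gas phase by 2.4 kcal/mol, from 14.4 kcal/mol to 16.8 kcal/mol. The nitro-bearing carbon at nitrogen path is favoured over the nitro-bearing carbon at carbon path, of the paths computed. A second pair of barriers comes from the method that optimised the geometries, where the barrier in electronic energy above the separated molecules at B3LYP-D3(BJ)/def2-SVP in the gas phase on the nitro-bearing carbon at nitrogen path, 11.6 kcal/mol, is lower than that on the nitro-bearing carbon at carbon path, 13.7 kcal/mol.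

With the rings closed, the other number to ask for is the reaction energy. The reaction energy in electronic energy between the separate, relaxed molecules of the two sides at ωB97M-V/def2-TZVP//B3LYP-D3(BJ)/def2-SVP in the gas phase on the nitro-bearing carbon at carbon path, -35.1 kcal/mol, is lower than that on the nitro-bearing carbon at nitrogen path, -31.5 kcal/mol.

Back to the transition states, and to the charges on the atoms that are bonding. On the alkene, the calculation places C6 with a charge of -0.15 e at the transition state of the nitro-bearing carbon at carbon path beside C7 with a charge of 0.06 e. The other pairing places C6 with a charge of -0.22 e at the transition state of the nitro-bearing carbon at nitrogen path beside C7 with a charge of 0.09 e. Then comes N2, the end nitrogen, which meets C7 on one path and C6 on the other. The charge on N2 at the transition state of the nitro-bearing carbon at carbon path, -0.12 e, is more negative than that at the transition state of the nitro-bearing carbon at nitrogen path, -0.05 e. Does the charge on N2 go along with the barrier in this pair?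

In this pair the lower barrier in electronic energy above the separated molecules at ωB97M-V/def2-TZVP//B3LYP-D3(BJ)/def2-SVP in the gas phase goes with the less negative charge on N2 at the transition state.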